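Two bonds have to be made and one broken in `Cl[C:7]#[CH:3].C[B:1](Cl)[Cl:8]>>C[B:1](Cl)[CH:3]=[C:7](Cl)[Cl:8]`: C3-B1 and C7-Cl8 form, and B1-Cl8 breaks. As drawn, from left to right, this step is a haloboration of an alkyne, boron and the halogen adding to one side over four centres. The alkyne `[CH:3]#[C:7]Cl` has two distinct ends: C3 bears a hydrogen atom, and C7 bears a chlorine atom. The borane `C[B:1](Cl)[Cl:8]` has three substituents on B1, a methyl group, Cl8 and a second chlorine atom, and neither molecule carries a formal charge. Of the two chlorine atoms on B1, Cl8 is the one that the drawing assigns to the alkyne. Boron goes to the hydrogen-bearing end C3, and Cl8 to the chlorine-bearing end C7. C3-C7 drops to a double bond. The product `C[B:1](Cl)[CH:3]=[C:7](Cl)[Cl:8]` is an alkenylborane: C7 now bears two chlorine atoms, C3 bears hydrogen and boron, and B1 holds C3 in place of Cl8. In this class two molecules meet at the saddle point; its barriers here are measured from the separated molecules, at B3LYP-D3(BJ)/def2-SVP, on that level's own geometries and harmonic frequencies, each gas ideal at 1 atm, 298.15 K. Zero-point energy, thermal enthalpy and entropy all change on the way up; the first two changes, and minus the temperature times the third, make the electronic barrier a free energy of activation. This step shows 14.4 kcal/mol as electronic barrier and 26.5 kcal/mol in free energy, hence a correction of +12.1 kcal/mol. At the saddle point the two partners travel and tumble as one body; the free motion that is lost shows in the entropy term, +12.2 kcal/mol by itself. The median of the corrections over 87 counted steps of this class is +12.6 kcal/mol; between +11.2 kcal/mol and +13.9 kcal/mol lie four of five; the step told here lies inside that range. Expect a further step's barrier in free energy to be its electronic barrier plus 12.6 kcal/mol, with a margin of 1.4 kcal/mol, as in at least four of five counted steps of the class. Tried on this step: 14.4 kcal/mol and 12.6 kcal/mol add up to 27.0 kcal/mol; the calculation gives 26.5 kcal/mol: 0.5 kcal/mol off, inside the margin.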